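`C[CH:5](C)O.N[NH:9][CH:1]=O`

Four atoms make up the ring at the saddle point: C5, H5, N9 and C1. A sceptic begins by asking where each of them comes from. `C[CH:5](C)O` brings C5, the carbon that carries the hydroxyl group, two methyl groups and H5. `N[NH:9][CH:1]=O` brings N9 and the formyl carbon C1. Within the ring, C5-H5 breaks, N9-C1 breaks, C5-C1 forms and H5-N9 forms. The two sides of the step are therefore plain to read: the formyl group passes from nitrogen to carbon, the hydrogen passes from carbon to nitrogen, and `CC(C)(O)C=O` and `NN` leave.

What stands behind any energy for this step? The saddle point and the minima on both sides were optimised at B3LYP-D3(BJ)/def2-SVP, and every other level here is a single point on those geometries. That leaves three things to find out. How high is the saddle point at the geometry's own level? What do the other levels give for it? And what do the three levels give for the energy between the two sides?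

Barriers are counted from the separated molecules; unless something else is named they are given in electronic energy, in the gas phase, at B3LYP-D3(BJ)/def2-SVP. The starting figure is a barrier in electronic energy above the separated molecules at B3LYP-D3(BJ)/def2-SVP in the gas phase that comes to 73.8 kcal/mol. Can one level be taken at its word? The next calculation offers a barrier in electronic energy above the separated molecules at B3LYP/def2-SVP//B3LYP-D3(BJ)/def2-SVP in the gas phase that comes to 80.5 kcal/mol. The third brings a barrier in electronic energy above the separated molecules at ωB97M-V/def2-TZVP//B3LYP-D3(BJ)/def2-SVP in the gas phase that comes to 78.3 kcal/mol.

Now the products, each relaxed on its own. The geometry's own level yields a reaction energy in electronic energy between the separate, relaxed molecules of the two sides at B3LYP-D3(BJ)/def2-SVP in the gas phase that comes to 18.3 kcal/mol. The second entry is a reaction energy in electronic energy between the separate, relaxed molecules of the two sides at B3LYP/def2-SVP//B3LYP-D3(BJ)/def2-SVP in the gas phase that comes to 19.5 kcal/mol. The third entry is a reaction energy in electronic energy between the separate, relaxed molecules of the two sides at ωB97M-V/def2-TZVP//B3LYP-D3(BJ)/def2-SVP in the gas phase that comes to 13.9 kcal/mol.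

Back to the saddle point: how large is each shift, measured exactly? In electronic energy in the gas phase, the change from B3LYP-D3(BJ)/def2-SVP to B3LYP/def2-SVP//B3LYP-D3(BJ)/def2-SVP raises the barrier, counted from the separated molecules, by 6.6 kcal/mol. For the remaining level, in electronic energy in the gas phase, the change from B3LYP-D3(BJ)/def2-SVP to ωB97M-V/def2-TZVP//B3LYP-D3(BJ)/def2-SVP raises the barrier, counted from the separated molecules, by 4.5 kcal/mol.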